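`[CH:1]#[N+:7][CH2-:4].CC(C)C[CH:2]=[C:3](C)C`

The position that varies in this case is the group on C2, and five groups are tried there: isobutyl, dimethoxymethyl, dimethylcarbamoyl, phenoxy and ethoxycarbonyl. The reaction is the same throughout, and the isobutyl member can stand for it: `[CH:1]#[N+:7][CH2-:4].CC(C)C[CH:2]=[C:3](C)C>>CC(C)C[C@H:2]1[CH:1]=[N:7][CH2:4][C:3]1(C)C`. One partner, `[CH:1]#[N+:7][CH2-:4]`, is common to all five members. It carries a formal positive charge on N7 and a formal negative charge on the methylene carbon C4, and C1 is triply bonded to N7. The other partner is an alkene: C3 bears two methyl groups in every member, and C2 bears one hydrogen and the varied group. Two bonds form, C1-C2 and C4-C3, and C2-C3 drops to a single bond. Each drawn product contains a five-membered ring of four carbons and one nitrogen, with a carbon-nitrogen double bond in the ring.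

The alkene partners, in the order in which the groups were named, are `C[C:3](C)=[CH:2]CC(C)C`, `COC([CH:2]=[C:3](C)C)OC`, `C[C:3](C)=[CH:2]C(=O)N(C)C`, `C[C:3](C)=[CH:2]Oc1ccccc1` and `CCOC(=O)[CH:2]=[C:3](C)C`. The variation therefore sits directly on an atom that takes up a new bond. Read by the atom attached to C2, the members fall into three sets. In the dimethylcarbamoyl and ethoxycarbonyl members, C2 is bonded to a carbonyl carbon. In the isobutyl and dimethoxymethyl members, C2 is bonded to a saturated carbon, and in the dimethoxymethyl member that carbon bears two oxygens. In the phenoxy member, C2 is bonded to an oxygen that leads on to a benzene ring.

Three questions are open. How high is the barrier in each member? How far have the two new bonds come at the transition state? And which quantity changes from member to member along with the barrier?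

For the energies, the level is ωB97M-V/def2-TZVP//B3LYP-D3(BJ)/def2-SVP in the gas phase, the energies are given in electronic energy and a barrier is counted from the separated molecules, unless something else is named. The members line up, in rising order of the barrier in electronic energy above the separated molecules at ωB97M-V/def2-TZVP//B3LYP-D3(BJ)/def2-SVP in the gas phase: the dimethylcarbamoyl member, 7.8 kcal/mol, and the ethoxycarbonyl member, 7.9 kcal/mol, about the same; the dimethoxymethyl member, 10.0 kcal/mol; the phenoxy member, 11.9 kcal/mol, and the isobutyl member, 12.0 kcal/mol, about the same. The calculation places these values within a range of 4.2 kcal/mol between the lowest and the highest value of the barrier in electronic energy above the separated molecules at ωB97M-V/def2-TZVP//B3LYP-D3(BJ)/def2-SVP in the gas phase in the series.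

For the structures at the saddle point, charges are IAO charges and bond orders are Wiberg bond orders in the IAO basis, at B3LYP-D3(BJ)/def2-SVP. Where on the path does that point stand? In the calculation, the transition state is early in all five members. Which of the two new bonds has come further there? C1-C2 has covered 26% of the way to its product bond order at the transition state of the isobutyl member, and C4-C3 has covered 25% of the way to its product bond order. Put as a comparison, at the transition state of the isobutyl member, C1-C2 and C4-C3 are about equally far along. C1-C2 has covered 24% of the way to its product bond order at the transition state of the dimethoxymethyl member, and C4-C3 has covered 24% of the way to its product bond order. Again, at the transition state of the dimethoxymethyl member, C1-C2 and C4-C3 are about equally far along. C1-C2 has covered 25% of the way to its product bond order at the transition state of the phenoxy member, and C4-C3 has covered 28% of the way to its product bond order. Here too, C4-C3 and C1-C2 are about equally far along at the transition state of the phenoxy member.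

The two members with a carbonyl carbon on C2 come next. Each has an s-cis transition state, with the oxygen of that carbonyl group on the same side of its bond to C2 as the double bond C2-C3. C1-C2 has covered 20% of the way to its product bond order at the transition state of the ethoxycarbonyl member, and C4-C3 has covered 29% of the way to its product bond order. C1-C2 has covered 22% of the way to its product bond order at the transition state of the dimethylcarbamoyl member, and C4-C3 has covered 30% of the way to its product bond order.

One distance can be set side by side for all five members: in rising order of the length of C4-C3 at the transition state: the dimethylcarbamoyl member, 2.31 Å; the phenoxy member, 2.35 Å, and the ethoxycarbonyl member, 2.37 Å, about the same; the isobutyl member, 2.45 Å; the dimethoxymethyl member, 2.51 Å. Does this distance go along with the barrier?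

Among the five members, in five of the seven pairs that differ in both, the lower barrier in electronic energy above the separated molecules at ωB97M-V/def2-TZVP//B3LYP-D3(BJ)/def2-SVP in the gas phase goes with the shorter C4-C3 distance at the transition state, in the other two with the longer: the two do not go one way together; in one further pair the barrier differs though that distance does not.

Now the charges at the reacting atoms. Two members can open the comparison. The optimised structures show C1 with a charge of -0.15 e at the transition state of the phenoxy member, C4 with a charge of -0.21 e and C3 with a charge of -0.03 e. Beside these stand C1 with a charge of -0.11 e at the transition state of the dimethylcarbamoyl member, C4 with a charge of -0.22 e and C3 with a charge of 0.04 e. The atom that bears the varied group remains, and there all five members can be compared, in rising order of the charge on C2 at the transition state: the dimethylcarbamoyl member, -0.22 e, and the ethoxycarbonyl member, -0.22 e, about the same; the dimethoxymethyl member, -0.18 e; the isobutyl member, -0.14 e; the phenoxy member, 0.03 e. Does the charge on C2 go along with the barrier?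

Among the five members, in every pair that differs in both, the lower barrier in electronic energy above the separated molecules at ωB97M-V/def2-TZVP//B3LYP-D3(BJ)/def2-SVP in the gas phase goes with the more negative charge on C2 at the transition state.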